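Begin with the drawing: `CC[C:2](=[O:4])/[CH:7]=[C:1](/C)[O:3][C:6](=O)C1CCC1>>CC/[C:2]([O:4][C:6](=O)C1CCC1)=[CH:7]/[C:1](C)=[O:3]`. On the left, C6 is the carbonyl carbon of an acyl group and is bonded to O3. O3 is attached to C1, which also carries a methyl group. C1 is double-bonded to C7, a carbon with one hydrogen, and C7 is joined to C2, which bears an ethyl group and the carbonyl oxygen O4. The acyl group carries a cyclobutane ring. On the right, O4-C6 forms and O3-C6 breaks. C2-C7 rises to a double bond and O4-C2 drops to a single bond. C7-C1 drops to a single bond and C1-O3 rises to a double bond.

As drawn, from left to right, this step is a 1,5-shift of an acyl group between the two oxygens of an enol ester of a 1,3-dicarbonyl compound.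

What has to be known before anyone quotes a barrier for this step? How high does the saddle point stand, and above what? Do other levels on the same geometries return the same figure? Does a surrounding medium move it? The structures alone answer none of these.

Every figure needs its terms, and here energies are given in electronic energy at ωB97M-V/def2-TZVP//B3LYP-D3(BJ)/def2-SVP in the gas phase, unless something else is named, and a barrier is counted from the reactant at its lowest located minimum. From that zero, the calculation finds a 14.1 kcal/mol barrier in electronic energy above the reactant at its lowest located minimum at ωB97M-V/def2-TZVP//B3LYP-D3(BJ)/def2-SVP in the gas phase for this shift of the acyl group.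

A sceptic then asks what the count looks like from another starting point. The path has a reactant end with a minimum of its own. That starting point yields a 14.0 kcal/mol barrier in electronic energy above the minimum at the reactant end of the path at ωB97M-V/def2-TZVP//B3LYP-D3(BJ)/def2-SVP in the gas phase.

Next, how much of the figure belongs to the method? Change the level alone, and on the geometries optimised at B3LYP-D3(BJ)/def2-SVP, the saddle point's and those of the minima on both sides, the barrier in electronic energy above the reactant at its lowest located minimum in the gas phase comes to 13.0 kcal/mol at B3LYP-D3(BJ)/def2-SVP, 11.3 kcal/mol at B3LYP/6-31G(d), 16.3 kcal/mol at M06-2X/def2-TZVP, 12.9 kcal/mol at PBE0-D3(BJ)/def2-SVP and 14.1 kcal/mol at ωB97M-V/def2-TZVP. Each of these can also be read as a shift against the level that supplied the geometries, so take them in turn. In the one direction, going from B3LYP-D3(BJ)/def2-SVP to B3LYP/6-31G(d)//B3LYP-D3(BJ)/def2-SVP, in electronic energy in the gas phase, lowers the barrier, counted from the reactant at its lowest located minimum, by 1.7 kcal/mol. In the other, going from B3LYP-D3(BJ)/def2-SVP to M06-2X/def2-TZVP//B3LYP-D3(BJ)/def2-SVP, in electronic energy in the gas phase, raises the barrier, counted from the reactant at its lowest located minimum, by 3.3 kcal/mol. And for the remaining level, going from B3LYP-D3(BJ)/def2-SVP to PBE0-D3(BJ)/def2-SVP//B3LYP-D3(BJ)/def2-SVP, in electronic energy in the gas phase, moves the barrier, counted from the reactant at its lowest located minimum, by 0.1 kcal/mol, which counts as about the same.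

What does a surrounding continuum do to the barrier, for two solvents with two models each? For one solvent, going from the gas phase to a conductor-like polarizable continuum model of acetonitrile at B3LYP-D3(BJ)/def2-SVP, in electronic energy, moves the barrier, counted from the reactant at its lowest located minimum, by 0.2 kcal/mol, which counts as about the same, and going from the gas phase to the SMD (solvation model based on density) continuum model of acetonitrile at B3LYP-D3(BJ)/def2-SVP, in electronic energy, moves the barrier, counted from the reactant at its lowest located minimum, by 0.1 kcal/mol, which counts as about the same. For the other, going from the gas phase to a conductor-like polarizable continuum model of toluene at B3LYP-D3(BJ)/def2-SVP, in electronic energy, moves the barrier, counted from the reactant at its lowest located minimum, by 0.1 kcal/mol, which counts as about the same, and going from the gas phase to the SMD (solvation model based on density) continuum model of toluene at B3LYP-D3(BJ)/def2-SVP, in electronic energy, moves the barrier, counted from the reactant at its lowest located minimum, by 0.3 kcal/mol, which counts as about the same.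

Where does the step lead? It arrives at `CC/[C:2](=[CH:7]/[C:1](C)=[O:3])[O:4][C:6](=O)C1CCC1`, with the acyl group now on O4. The path closes with a reaction energy in electronic energy between the minima at the two ends of the path at B3LYP-D3(BJ)/def2-SVP in the gas phase that comes to 0.6 kcal/mol. The step also has a reaction energy in electronic energy between the minima at the two ends of the path at ωB97M-V/def2-TZVP//B3LYP-D3(BJ)/def2-SVP in the gas phase that comes to 0.5 kcal/mol.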